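Question: which bonds form and which change between the two sides of this step, and what sits at the atoms that react?

The ketene `FC(F)(F)[C:3]([CH:2]=[C:9]=[O:8])=[O:7]` has a trifluoromethyl group on the ketone carbon C3, whose oxygen is O7, and C9 is the central carbon of the ketene unit, with O8 as its oxygen. C2, bearing one hydrogen, joins C3 to C9. The second molecule, `[CH2:5]=[O:6]`, is formaldehyde, with C5 as its methylene carbon and O6 as its oxygen. The product side holds one molecule, `FC(F)(F)[C:3]1=[CH:2][C:9](=[O:8])[O:6][CH2:5][O:7]1`, with a six-membered ring.

As drawn, from left to right, this step is a [4+2] cycloaddition of an alpha-oxoketene with a carbonyl compound to a 1,3-dioxin-4-one.

Two bonds form. O7-C5 is a new bond from the ketone oxygen to the methylene carbon of formaldehyde, and C9-O6 is a new bond from the ketene carbon to the oxygen of formaldehyde. No pair of bonded atoms comes apart. C5-O6 drops to a single bond, O7-C3 drops to a single bond, and C2-C9 drops to a single bond. C3-C2 rises to a double bond, with the trifluoromethyl group at C3 and the one hydrogen at C2. C5 ends as a methylene group between O6 and O7, and C9 as the carbonyl carbon of an ester group.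

Energies, geometries and harmonic frequencies alike come from B3LYP-D3(BJ)/def2-SVP, gas phase; throughout this class two molecules become one; the two reaction energies told here are taken between the separate, relaxed molecules of the two sides, as the product side's energy less the reactant side's; free energies are for ideal gases at 298.15 K, each species at 1 atm. This step has an electronic reaction energy of -35.2 kcal/mol; in free energy it stands at -15.6 kcal/mol: a correction of +19.6 kcal/mol. +15.1 kcal/mol is the entropy term by itself: two freely moving molecules have become one, which trades translation and rotation for vibration; beside the entropy term stands +4.5 kcal/mol of zero-point energy and thermal enthalpy. Taking every class together, over 22,021 computed steps in which two molecules become one, none larger than 28 non-hydrogen atoms, the median of the corrections is +18.1 kcal/mol and four in five fall between +16.1 kcal/mol and +19.7 kcal/mol; where no class is known, add 18.1 kcal/mol to the electronic reaction energy and keep a margin of 2.0 kcal/mol. The margin is too narrow for some kinds of joining, though, whose correction is only about 15 kcal/mol. For the 473 steps counted in this class alone the correction has a median of +19.7 kcal/mol and spans +18.8 kcal/mol to +20.5 kcal/mol in four cases of five; this step lies inside that range. The reaction energy in free energy of a further step of this class is estimated by its electronic reaction energy plus 19.7 kcal/mol, the margin being 0.9 kcal/mol, that range's farthest reach from its median; neither margin says how accurate a reaction energy is at this level: each measures the spread of the correction. On this step the coarser rule gives -17.1 kcal/mol against -15.6 kcal/mol computed: 1.5 kcal/mol apart, inside the coarser rule's margin of 2.0 kcal/mol. With the class known, -35.2 kcal/mol plus 19.7 kcal/mol comes to -15.5 kcal/mol, which leaves 0.1 kcal/mol to the computed -15.6 kcal/mol, inside the class's margin of 0.9 kcal/mol; on this step the class's rule is the closer of the two.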